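In `C/[N+:6]([O-:9])=[CH:8]/C#N` the nitrogen N6 carries a methyl group and the negatively charged oxygen O9, and it is doubly bonded to C8, which bears one hydrogen and a cyano group. In `FC(F)(F)[C:2]#[CH:1]` the triple bond joins C1, which has only a hydrogen, to C2, which holds the trifluoromethyl group. The product `C[N:6]1[O:9][C:2](C(F)(F)F)=[CH:1][C@@H:8]1C#N` is a ring of five atoms, made up of N6, O9, C2, C1 and C8. Reading from one side of the equation to the other, two bonds form. C8-C1 forms between the carbon with the cyano group and the unsubstituted end of the alkyne. O9-C2 forms between the oxygen and the carbon with the trifluoromethyl group. C8-N6 drops to a single bond, and the formal charges on N6 and O9 vanish. C1-C2 is a triple bond in the alkyne and a double bond in the product. C8 ends with four different neighbours and is a stereocentre in the product. At the saddle point the reacting atoms form a ring of five atoms.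

The saddle point and the minima on both sides were optimised at B3LYP-D3(BJ)/def2-SVP in the gas phase, and each further level is a single point on those structures. How high is the barrier at the level of the optimisation? What does each of the further levels give for the same step? How far does each of them stand from the starting value? For all that comes next, energies are given in electronic energy at B3LYP-D3(BJ)/def2-SVP in the gas phase, unless something else is named, and a barrier is counted from the separated molecules.

For the approach of the two molecules the optimisation level yields a barrier of 8.1 kcal/mol in electronic energy above the separated molecules at B3LYP-D3(BJ)/def2-SVP in the gas phase. A single-point evaluation with a second basis set returns a barrier of 13.9 kcal/mol in electronic energy above the separated molecules at B3LYP/6-31G(d)//B3LYP-D3(BJ)/def2-SVP in the gas phase. With the third level the step has a barrier of 12.7 kcal/mol in electronic energy above the separated molecules at B3LYP-D3(BJ)/def2-TZVP//B3LYP-D3(BJ)/def2-SVP in the gas phase. The fourth level assigns it a barrier of 11.8 kcal/mol in electronic energy above the separated molecules at ωB97M-V/def2-TZVP//B3LYP-D3(BJ)/def2-SVP in the gas phase.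

The reaction energies are taken in the same order of levels. Ring closure comes out with a reaction energy of -48.7 kcal/mol in electronic energy between the separate, relaxed molecules of the two sides at B3LYP-D3(BJ)/def2-SVP in the gas phase. Next stands a reaction energy of -44.7 kcal/mol in electronic energy between the separate, relaxed molecules of the two sides at B3LYP/6-31G(d)//B3LYP-D3(BJ)/def2-SVP in the gas phase. The third entry is a reaction energy of -42.0 kcal/mol in electronic energy between the separate, relaxed molecules of the two sides at B3LYP-D3(BJ)/def2-TZVP//B3LYP-D3(BJ)/def2-SVP in the gas phase. The series closes with a reaction energy of -51.6 kcal/mol in electronic energy between the separate, relaxed molecules of the two sides at ωB97M-V/def2-TZVP//B3LYP-D3(BJ)/def2-SVP in the gas phase.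

There remain the shifts of the barrier against the level of the geometry. Going from B3LYP-D3(BJ)/def2-SVP to B3LYP/6-31G(d)//B3LYP-D3(BJ)/def2-SVP, in electronic energy in the gas phase, raises the barrier, counted from the separated molecules, by 5.8 kcal/mol. Going from B3LYP-D3(BJ)/def2-SVP to B3LYP-D3(BJ)/def2-TZVP//B3LYP-D3(BJ)/def2-SVP, in electronic energy in the gas phase, raises the barrier, counted from the separated molecules, by 4.6 kcal/mol. Going from B3LYP-D3(BJ)/def2-SVP to ωB97M-V/def2-TZVP//B3LYP-D3(BJ)/def2-SVP, in electronic energy in the gas phase, raises the barrier, counted from the separated molecules, by 3.7 kcal/mol.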